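`COC(OC)[N+:8]([CH-:2][C:7](C)=[CH2:1])=[CH2:5]`

C5-C1 is the one new bond to be made in `COC(OC)[N+:8]([CH-:2][C:7](C)=[CH2:1])=[CH2:5]>>COC(OC)[N:8]1[CH:2]=[C:7](C)[CH2:1][CH2:5]1`, and no bond has to break outright. Around it the drawing rearranges: N8-C5 drops to a single bond, C7-C1 drops to a single bond, and C2-C7 rises to a double bond. The step drawn here, read from left to right, is a 1,5-electrocyclisation of a C-vinyl azomethine ylide.

Now look at what sits on those atoms. N8 carries the formal plus charge and a dimethoxymethyl group, and it is double-bonded to C5. C2 carries the formal minus charge and one hydrogen. C7 carries a methyl group and is double-bonded to C1. C1 and C5 are both methylene ends, and they stand at the two ends of an open chain that runs through C7, C2 and N8, so joining them closes a ring. The product is a five-membered ring of one nitrogen and four carbons.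

As a chemist planning around this step, I want a few things settled. How close are the two methylene ends at the top of the path? How much of the new bond exists there, and where do the three neighbouring bonds stand? What happens to the charge on each methylene end on the way up? How high is the climb, and where does the step finish?

The calculation locates a saddle point with a single imaginary frequency of 363i cm-1. The two methylene ends stand with C5-C1 at 2.51 Å at the transition state, and the closed ring has C5-C1 at 1.55 Å at the product end of the path.

To put figures on the bonds: the charges are IAO charges and the bond orders are of Wiberg's kind, in the IAO basis, at B3LYP-D3(BJ)/def2-SVP. C5-C1 has made 30% of its change in bond order at the transition state, with a C5-C1 bond order of 0.42. The neighbouring bonds show an N8-C5 bond order of 1.30, a C7-C1 bond order of 1.43 and a C2-C7 bond order of 1.47. The saddle point is early, and along the path the bonds change in one stage.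

Next, the charges on the two ends. The calculation has a charge of -0.33 e on C5 at the reactant end of the path and a charge of -0.26 e on C5 at the transition state. Beside those stand a charge of -0.38 e on C1 at the reactant end of the path and a charge of -0.37 e on C1 at the transition state.

Now for the height of the climb. What follows is free energy (harmonic, 1 atm) at ωB97M-V/def2-TZVP on geometries from B3LYP-D3(BJ)/def2-SVP in the gas phase wherever nothing else is named, with each barrier counted from the reactant at its lowest located minimum. The ring closure costs a barrier of 8.0 kcal/mol above the reactant at its lowest located minimum, in free energy (harmonic, 1 atm) at ωB97M-V/def2-TZVP//B3LYP-D3(BJ)/def2-SVP in the gas phase.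

Does putting a solvent model around the molecule change that climb? At B3LYP-D3(BJ)/def2-SVP, in electronic energy, the SMD (solvation model based on density) continuum model of acetonitrile in place of the gas phase moves the barrier, counted from the reactant at its lowest located minimum, by 0.3 kcal/mol, which counts as about the same.

Where does the step finish? The closed ring lies at the end of a reaction energy between the reactant and the product, each at its lowest located minimum, in free energy (harmonic, 1 atm) at ωB97M-V/def2-TZVP//B3LYP-D3(BJ)/def2-SVP in the gas phase that comes to -47.4 kcal/mol.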